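I start with what the forecaster had in front of it. It could see the structures and the bonds that change. It could see the level and the medium that were asked about. It could not see a single energy, length or charge from the calculation.

So I put the step down as drawn: `COC(=O)c1ccc(/[CH:2]=[CH:6]/[CH2:4][S:8][C:7]#[N:9])cc1>>COC(=O)c1ccc([C@H:2]([CH:6]=[CH2:4])[N:9]=[C:7]=[S:8])cc1`.

The step drawn here, read from left to right, is a [3,3]-sigmatropic rearrangement of an allylic cyanate or thiocyanate to an isocyanate or isothiocyanate.

Now I read the drawing. C2 carries the aryl ring, and that ring carries the ester group. C2 is double-bonded to C6. C6 is joined to the methylene carbon C4. C4 holds the sulfur S8, and S8 holds the cyano group, with C7 triple-bonded to N9. On the right, N9 sits on C2. So N9-C2 forms and S8-C4 breaks. C6-C2 drops to a single bond. C4-C6 rises to a double bond. C7-S8 rises to a double bond. N9-C7 drops from a triple to a double bond. The six atoms C2, C6, C4, S8, C7 and N9 make up the ring of the transition state. That much I can commit to from the drawing alone.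

Next comes the forecaster's reasoning. The forecaster reasoned that the aryl ring on C2 would let that carbon carry some positive character at the transition state. It thought that this would loosen the cycle. The ester group should dampen that help from the ring. It expected a long breaking bond and a still long forming bond. The forecaster argued that S8-C4 would stretch well beyond its normal length because bonds to sulfur are long and weak. It expected N9-C2 to be the shorter of the two because nitrogen is a first-row atom. It judged the transition state to be balanced between bond breaking and bond making, hence central. The forecaster guessed its barrier from the kind of thermal shift this is.

Now I turn to the calculation, one item at a time. I take the breaking bond. The path begins with an S8-C4 distance of 1.88 Å at the reactant end of the path, and the saddle point has an S8-C4 distance of 2.81 Å at the transition state. The forecast of 2.50 Å for S8-C4 is 0.31 Å shorter than the calculated value.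

I take the forming bond next. The path ends with an N9-C2 distance of 1.44 Å at the product end of the path. The optimised saddle point has an N9-C2 distance of 2.11 Å at the transition state. The forecast of 2.20 Å for N9-C2 is 0.09 Å longer than the calculated value and counts as a hit.

How far has each bond come? I need a measure for that. The bond orders are of Wiberg's kind, in the IAO basis and the charges are IAO charges, at B3LYP-D3(BJ)/def2-SVP. At the saddle point I read N9-C2 with a bond order of 0.32 at the transition state and S8-C4 with a bond order of 0.20. Around C7 I find C7-S8 with a bond order of 1.57 and N9-C7 with a bond order of 2.35. Along the allyl chain I find C4-C6 with a bond order of 1.66 and C6-C2 with a bond order of 1.29. As progress, N9-C2 stands at 33% of its change in bond order, and S8-C4 stands at 78% of its change in bond order. On average the two forming and breaking bonds stand at 55% of their change in bond order. The blind forecast that the transition state would be central holds: this is a central transition state. Along the path N9-C2 lags behind S8-C4. The path has a single stage.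

What happens on the atoms of the ring? I check sulfur and nitrogen. Sulfur starts with a charge of 0.22 e on S8 at the reactant end of the path and reaches the saddle point with a charge of -0.04 e on S8 at the transition state. Nitrogen starts with a charge of -0.23 e on N9 at the reactant end of the path and reaches the saddle point with a charge of -0.32 e on N9 at the transition state.

That leaves the energy. Barriers are counted from the minimum at the reactant end of the path; unless something else is named they are given in free energy (harmonic, 1 atm), in the gas phase, at ωB97M-V/def2-TZVP//B3LYP-D3(BJ)/def2-SVP. For the whole step, the two ends of the path are separated by a 0.1 kcal/mol reaction energy in free energy (harmonic, 1 atm) between the minima at the two ends of the path at ωB97M-V/def2-TZVP//B3LYP-D3(BJ)/def2-SVP in the gas phase.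

How high is the saddle point? On the geometries optimised at B3LYP-D3(BJ)/def2-SVP, the saddle point's and those of the minima on both sides, the barrier in free energy (harmonic, 1 atm) above the minimum at the reactant end of the path in the gas phase comes to 18.9 kcal/mol at B3LYP-D3(BJ)/def2-SVP, 19.6 kcal/mol at B3LYP-D3(BJ)/def2-TZVP, 22.4 kcal/mol at PBE0-D3(BJ)/def2-SVP, 27.4 kcal/mol at ωB97X-D/def2-TZVP and 27.4 kcal/mol at ωB97M-V/def2-TZVP. The blind forecast of 27.0 kcal/mol for the barrier in free energy (harmonic, 1 atm) above the minimum at the reactant end of the path at ωB97M-V/def2-TZVP//B3LYP-D3(BJ)/def2-SVP in the gas phase lies 0.4 kcal/mol under the calculated value and counts as a hit.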